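`C[C:3]1(C)[S:2][CH:1]=[CH:4][CH:7]=[C:9]1c1cccnc1`

A: Two methyl groups sit on C3, which is bonded to S2 and to C9, and a pyridyl group sits on C9. The other neighbour of S2 is C1, a ring carbon with one hydrogen. The ring has six atoms.

B: What does the step look like as drawn?

A: Here it is: `C[C:3]1(C)[S:2][CH:1]=[CH:4][CH:7]=[C:9]1c1cccnc1>>C[C:3](C)=[C:9](c1cccnc1)/[CH:7]=[CH:4]\[CH:1]=[S:2]`.

B: And what kind of step is that?

A: The step drawn here, read from left to right, is a six-electron ring opening of a 2H-thiopyran, in which the bond from sulfur to the saturated ring carbon breaks, to an open-chain thiocarbonyl compound with a cis middle double bond.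

B: Which bonds change?

A: S2-C3 breaks. S2-C1 rises to a double bond. C3-C9 rises to a double bond, and C7-C4 rises to a double bond. C9-C7 drops to a single bond, and C4-C1 drops to a single bond.

B: What would one expect from the structures alone?

A: The forecaster reasoned that the new double bond bearing both methyl groups should favour opening, and that the pyridyl group would extend the conjugation. It reasoned that double bonds to sulfur were weak, so the thiocarbonyl end should be costly. The forecaster concluded that the open chain should lie above the ring, and that the gains should offset part of the cost. The forecaster expected that cost to push the barrier up, while the long, soft sulfur-carbon bond should ease cleavage.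

B: How high is the climb, then?

A: What follows is electronic energy at ωB97M-V/def2-TZVP on geometries from B3LYP-D3(BJ)/def2-SVP in the gas phase, with each barrier counted from the reactant at its lowest located minimum, wherever nothing else is named. The climb comes out as a barrier of 30.5 kcal/mol above the reactant at its lowest located minimum, in electronic energy at ωB97M-V/def2-TZVP//B3LYP-D3(BJ)/def2-SVP in the gas phase. The blind forecast of 29.0 kcal/mol for the barrier in electronic energy above the reactant at its lowest located minimum at ωB97M-V/def2-TZVP//B3LYP-D3(BJ)/def2-SVP in the gas phase came out 1.5 kcal/mol too low, which counts as a hit.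

B: Now add the zero-point energy.

A: With it, the step shows a barrier of 29.3 kcal/mol above the reactant at its lowest located minimum, in electronic energy with zero-point energy at ωB97M-V/def2-TZVP//B3LYP-D3(BJ)/def2-SVP in the gas phase.

B: And the enthalpy?

A: The enthalpy of activation is the difference in enthalpy between the transition state and the reactant. Here the step has a barrier of 29.3 kcal/mol above the reactant at its lowest located minimum, in enthalpy at ωB97M-V/def2-TZVP//B3LYP-D3(BJ)/def2-SVP in the gas phase.

B: Free energy next?

A: The harmonic treatment brings a barrier of 29.0 kcal/mol above the reactant at its lowest located minimum, in free energy (harmonic, 1 atm) at ωB97M-V/def2-TZVP//B3LYP-D3(BJ)/def2-SVP in the gas phase. The low-mode treatment brings a barrier of 29.1 kcal/mol above the reactant at its lowest located minimum, in free energy (low modes after Grimme, 1 atm) at ωB97M-V/def2-TZVP//B3LYP-D3(BJ)/def2-SVP in the gas phase.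

B: What about the standard state?

A: The harmonic treatment then has a barrier of 29.0 kcal/mol above the reactant at its lowest located minimum, in free energy (harmonic, 1 M) at ωB97M-V/def2-TZVP//B3LYP-D3(BJ)/def2-SVP in the gas phase, and the low-mode treatment has a barrier of 29.1 kcal/mol above the reactant at its lowest located minimum, in free energy (low modes after Grimme, 1 M) at ωB97M-V/def2-TZVP//B3LYP-D3(BJ)/def2-SVP in the gas phase.

B: Keep the geometries and change the functional.

A: Level after level on the same structures (the saddle point and the minima on both sides, from B3LYP-D3(BJ)/def2-SVP), the barrier in electronic energy above the reactant at its lowest located minimum in the gas phase reads 22.5 kcal/mol at B3LYP-D3(BJ)/def2-SVP, 26.8 kcal/mol at PBE0-D3(BJ)/def2-SVP, 29.5 kcal/mol at ωB97X-D/def2-TZVP and 30.5 kcal/mol at ωB97M-V/def2-TZVP.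

B: Set against the geometry's own level?

A: With B3LYP-D3(BJ)/def2-SVP as the reference, PBE0-D3(BJ)/def2-SVP//B3LYP-D3(BJ)/def2-SVP gives a barrier, counted from the reactant at its lowest located minimum, that is 4.3 kcal/mol higher, in electronic energy in the gas phase. With B3LYP-D3(BJ)/def2-SVP as the reference, ωB97X-D/def2-TZVP//B3LYP-D3(BJ)/def2-SVP gives a barrier, counted from the reactant at its lowest located minimum, that is 7.0 kcal/mol higher, in electronic energy in the gas phase.

B: What does a solvent do?

A: Acetonitrile comes first. At B3LYP-D3(BJ)/def2-SVP, in electronic energy, a conductor-like polarizable continuum model of acetonitrile in place of the gas phase moves the barrier, counted from the reactant at its lowest located minimum, by 0.4 kcal/mol: the two values count as about the same. The second model of that solvent comes next: at B3LYP-D3(BJ)/def2-SVP, in electronic energy, the SMD (solvation model based on density) continuum model of acetonitrile in place of the gas phase moves the barrier, counted from the reactant at its lowest located minimum, by 0.5 kcal/mol: the two values count as about the same.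

B: And toluene?

A: At B3LYP-D3(BJ)/def2-SVP, in electronic energy, a conductor-like polarizable continuum model of toluene in place of the gas phase moves the barrier, counted from the reactant at its lowest located minimum, by 0.2 kcal/mol: the two values count as about the same. The second model comes next: at B3LYP-D3(BJ)/def2-SVP, in electronic energy, the SMD (solvation model based on density) continuum model of toluene in place of the gas phase moves the barrier, counted from the reactant at its lowest located minimum, by 0.5 kcal/mol: the two values count as about the same.

B: Where does the step lead?

A: The opening shows a 23.8 kcal/mol reaction energy between the minima at the two ends of the path, in electronic energy at ωB97M-V/def2-TZVP//B3LYP-D3(BJ)/def2-SVP in the gas phase. The same path has an 18.6 kcal/mol reaction energy between the minima at the two ends of the path, in electronic energy at B3LYP-D3(BJ)/def2-SVP in the gas phase. The calculation also has a 20.5 kcal/mol reaction energy between the reactant and the product, each at its lowest located minimum, in electronic energy at ωB97M-V/def2-TZVP//B3LYP-D3(BJ)/def2-SVP in the gas phase. The blind forecast of 10.0 kcal/mol for the reaction energy in electronic energy between the reactant and the product, each at its lowest located minimum at ωB97M-V/def2-TZVP//B3LYP-D3(BJ)/def2-SVP in the gas phase came out 10.5 kcal/mol too low.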